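Two small molecules meet here. Nitrous oxide, `[N-:8]=[N+:5]=[O:4]`, is a chain of three atoms: a terminal nitrogen N8 with a formal negative charge, a central nitrogen N5 with a formal positive charge, and an oxygen O4. The alkene `CC(C)/[CH:6]=[CH:2]/C` has a trans double bond between C2 and C6. C2 bears a methyl group, C6 bears an isopropyl group, and each alkene carbon keeps one hydrogen. The two ends of the chain differ, and so do the two ends of the double bond, which gives two possible pairings. Each pairing closes a ring of five atoms.

On path 1, `[N-:8]=[N+:5]=[O:4].CC(C)/[CH:6]=[CH:2]/C>>CC(C)[C@H:6]1[N:8]=[N:5][O:4][C@@H:2]1C`, O4 forms a new bond to C2 and N8 forms a new bond to C6. The product `CC(C)[C@H]1N=NO[C@@H]1C` has the methyl-bearing carbon on oxygen and the isopropyl-bearing carbon on nitrogen. On path 2, `[N-:8]=[N+:5]=[O:4].CC(C)/[CH:6]=[CH:2]/C>>CC(C)[C@H:6]1[O:4][N:5]=[N:8][C@@H:2]1C`, the pairing is reversed: O4 forms a new bond to C6 and N8 forms a new bond to C2, giving `CC(C)[C@H:6]1[O:4][N:5]=[N:8][C@@H:2]1C`. In both products C2-C6 and O4-N5 are drawn as single bonds, and a nitrogen-nitrogen double bond stays in the ring.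

The forecaster reasoned that nitrous oxide would act as a weak, electron-poor dipole. It reasoned that the filled pi orbital of the alkene would donate into an empty orbital concentrated on N8. N8 should therefore lead the bond formation and should seek the carbon with the larger share of the filled orbital. The forecaster thought that the isopropyl group would be the somewhat stronger donor of the two alkyl groups. That group should push pi density away from C6 and toward C2. N8 should then attack C2, and O4 should close onto C6. The forecaster reasoned that the smaller methyl group would suit the carbon bonding to the leading nitrogen. The forecaster expected that path 2 would have the lower barrier.

Unless something else is named, an energy here is an electronic energy at ωB97M-V/def2-TZVP on geometries from B3LYP-D3(BJ)/def2-SVP in the gas phase and a barrier is counted from the separated molecules. The blind forecast that path 2 would have the lower barrier does not hold: the barrier in electronic energy above the separated molecules at ωB97M-V/def2-TZVP//B3LYP-D3(BJ)/def2-SVP in the gas phase on path 2, 28.4 kcal/mol, and that on path 1, 28.8 kcal/mol, are about the same.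

The gap between the two paths can be stated directly: the barrier in electronic energy above the separated molecules at ωB97M-V/def2-TZVP//B3LYP-D3(BJ)/def2-SVP in the gas phase of path 1 and that of path 2 lie 0.4 kcal/mol apart, which counts as about the same. Path 2 and path 1 lie too close to name a winner.

The two saddle points share their shape: on each path the reacting atoms form a ring of five atoms. To follow the bonds inside that ring, a convention is needed: charges are IAO charges and bond orders are Wiberg bond orders in the IAO basis, at B3LYP-D3(BJ)/def2-SVP. For the pairing of O4 with C2 and N8 with C6, O4-C2 stands at 34% of its change in bond order at the transition state of path 1, and N8-C6 stands at 43% of its change in bond order. For the reverse pairing, O4-C6 stands at 33% of its change in bond order at the transition state of path 2, and N8-C2 stands at 44% of its change in bond order. As for the position of these structures along the reaction, the transition state is early in both paths.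

The charges come next, beginning with the two atoms of the chain that form new bonds: the two paths are about the same in the charge on O4 and the charge on N8, all at the transition state. The alkene carbons allow an atom-by-atom comparison of the two saddle points. In each of the two pairs that now come, the opening entry belongs to the carbon that meets the oxygen, and the closing entry to the carbon that meets the nitrogen terminus. The optimised structures of the first pairing show C2 with a charge of -0.05 e at the transition state of path 1 and C6 with a charge of -0.12 e. Those of the second pairing show C6 with a charge of -0.06 e at the transition state of path 2 and C2 with a charge of -0.11 e.

Both paths end in a ring of the same size, and the two products differ only in which carbon carries the oxygen. The reaction energy in electronic energy between the separate, relaxed molecules of the two sides at ωB97M-V/def2-TZVP//B3LYP-D3(BJ)/def2-SVP in the gas phase on path 2, -15.0 kcal/mol, and that on path 1, -14.9 kcal/mol, are about the same. One last pair of numbers returns to the barriers themselves. The barrier in electronic energy above the separated molecules at B3LYP-D3(BJ)/def2-SVP in the gas phase on path 2, 22.6 kcal/mol, and that on path 1, 23.1 kcal/mol, are about the same.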